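Read the groups on and next to the reacting atoms straight off the drawing: `C[C@:6]1(C(F)F)[CH2:2][C:4](=O)[O:8]1>>C[C:6](C(F)F)=[O:8].O=[C:4]=[CH2:2]`. As drawn, from left to right, this step is a [2+2] cycloreversion of a beta-lactone to a ketene and a carbonyl compound. What does the reactant hold? It holds a four-membered ring, running C6, C2, C4, O8 and back to C6. Which groups sit where? C6 carries a methyl group and a difluoromethyl group outside the ring, and its ring neighbours are C2 and O8. That makes four different partners on C6, and the drawing gives this carbon a defined configuration. The two fluorines stand on the carbon next to C6, one atom away from the ring. C2 is a methylene group, with two hydrogens as its only partners outside the ring. C4 is a carbonyl carbon: it holds an oxygen outside the ring by a double bond, and its ring neighbours are C2 and O8. O8 is the ring oxygen, joined to C4 on one side and to C6 on the other.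

Which bonds change? Two bonds of the ring break: C2-C6 and O8-C4. The two bonds that break stand opposite each other in the ring, and the two that remain stand opposite each other as well. No bond forms between atoms that were apart. C2-C4 rises to a double bond, and C6-O8 rises to a double bond. What does each reacting atom bear now? The ring is gone, and two molecules stand on the right. In `C[C:6](=[O:8])C(F)F`, C6 has the methyl and difluoromethyl groups and O8 as its carbonyl oxygen, and it carries no configuration. In `[CH2:2]=[C:4]=O`, C2 has its two hydrogens, and C4 holds C2 and its carbonyl oxygen by two double bonds.

Counted from the reactant at its lowest located minimum; in this class one molecule passes through the saddle point; all at B3LYP-D3(BJ)/def2-SVP in the gas phase, the geometries and harmonic frequencies too. Zero-point energy is what a molecule's vibrations keep at absolute zero; a barrier takes in its change from starting point to saddle point. A correction of -3.1 kcal/mol leads from 54.3 kcal/mol in electronic energy to 51.2 kcal/mol with zero-point energy. In the 166 reactions counted for this class the median correction is -3.0 kcal/mol, four in five from -3.5 kcal/mol to -2.6 kcal/mol. For a further reaction of the class: its electronic barrier less 3.0 kcal/mol, margin 0.5 kcal/mol: enough in at least four of five counted reactions. Here: 54.3 kcal/mol less 3.0 kcal/mol leaves 51.3 kcal/mol, against 51.2 kcal/mol computed: 0.1 kcal/mol apart, inside the margin.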